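`CC(C)[C:9](=[O:7])[CH:3]=[C:1]=[O:6].FC(F)(F)[CH:8]=[O:4]>>CC(C)[C:9]1=[CH:3][C:1](=[O:6])[O:4][C@H:8](C(F)(F)F)[O:7]1`

`CC(C)[C:9](=[O:7])[CH:3]=[C:1]=[O:6].[CH2:8]=[O:4]>>CC(C)[C:9]1=[CH:3][C:1](=[O:6])[O:4][CH2:8][O:7]1`

The pair shown is made of two reactions of a single class: from left to right as drawn, a [4+2] cycloaddition of an alpha-oxoketene with a carbonyl compound to a 1,3-dioxin-4-one each time.

One change separates the two structures: the trifluoromethyl member has a trifluoromethyl group on C8 where the hydrogen member has a hydrogen. Left-hand side, both members: two separate molecules. One is the same alpha-oxoketene, with an isopropyl group on the ketone carbon C9, C9 double-bonded to O7, and C3 joining C9 to the ketene carbon C1, which carries O6. The other is the carbonyl compound with C8 double-bonded to O4; C8 bears one hydrogen plus the trifluoromethyl group in the trifluoromethyl member, and two hydrogens in the hydrogen member. Right-hand side: one molecule, a six-membered ring running C9, C3, C1, O4, C8, O7. Two bonds are new there: O7-C8 forms and C1-O4 forms. No bonded pair of atoms comes apart. C9-C3 rises to a double bond. O7-C9 drops to a single bond, C3-C1 drops to a single bond, C8-O4 drops to a single bond. The changed group sits directly on C8 on both sides, an atom whose bonds change: on the left on the carbonyl carbon, on the right on the ring carbon between O4 and O7.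

The reaction energies compared are electronic ones, for the gas phase; the structures of reactants and products were optimised once, at B3LYP-D3(BJ)/def2-SVP, and both levels use them; lower means further towards the negative; at 1.0 kcal/mol or less apart, two reaction energies are too close to call; either member's reaction energy is a difference between the separate, relaxed molecules of the two sides: right-hand side less left-hand side. The trifluoromethyl member's reaction energy at B3LYP/def2-SVP amounts to -30.7 kcal/mol, the hydrogen member's to -33.5 kcal/mol; the two differ by 2.8 kcal/mol, with the hydrogen member the lower. At B3LYP-D3(BJ)/def2-SVP the trifluoromethyl member shows a reaction energy of -37.0 kcal/mol, the hydrogen member one of -36.9 kcal/mol: too close to call, the difference being 0.1 kcal/mol. Run the hydrogen member's reaction forwards and the trifluoromethyl member's backwards, on paper: the energy of that exchange is the hydrogen member's reaction energy less the trifluoromethyl member's. Putting B3LYP-D3(BJ)/def2-SVP in place of B3LYP/def2-SVP shifts the trifluoromethyl member's reaction energy by -6.3 kcal/mol and the hydrogen member's by -3.4 kcal/mol; that takes the difference from -2.8 kcal/mol to +0.1 kcal/mol: a change of 2.9 kcal/mol. Within the class (824 counted pairs from 468 reactions), by size, reaction energies shift by 5.6 kcal/mol in the median and differences change by 0.5 kcal/mol; eight in ten differences change by no more than 1.1 kcal/mol; for the 568 pairs that can be ranked at B3LYP/def2-SVP, the ranking at B3LYP-D3(BJ)/def2-SVP is the same in 499, reversed in 1 and too close to call in 68; that count includes this pair. If a further pair from the class is to be judged, carry the difference at B3LYP/def2-SVP over unchanged; eight times out of ten the difference at B3LYP-D3(BJ)/def2-SVP lies within 1.1 kcal/mol of that; in 499 of the 568 ranked pairs the lower member stays the same; the 0.5 kcal/mol of a difference compares with 5.6 kcal/mol for a reaction energy on its own: at least double; the counts compare one setting with the other and give no verdict on either level. This pair: a change of 2.9 kcal/mol in the difference, outside the 1.1 kcal/mol that covers eight pairs in ten; at B3LYP/def2-SVP the lower reaction energy belongs to the hydrogen member; at B3LYP-D3(BJ)/def2-SVP the call is too close.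

How often such an estimate holds was counted on some computed cases of the class; for further cases it may hold less often.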